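`CC1N[C:7](=O)[N:1](C)[N:5]=[CH:3]1`

Two bonds carry this step: C7-C3 forms and N1-C7 breaks. The starting material `CC1N[C:7](=O)[N:1](C)[N:5]=[CH:3]1` is a six-membered ring in which the carbonyl carbon C7 is attached to N1, the nitrogen that bears a methyl group. N1 is joined to N5, and N5 is doubly bonded to C3. In the product `CC1N[C:7](=O)[CH:3]1/[N:5]=[N:1]/C` the carbonyl carbon has let go of N1 and is attached to C3. That leaves a four-membered lactam ring. N5 and N1 now hang outside it as a side chain on C3, with the methyl group still on N1. Along the way N1-N5 rises to a double bond, and C3-N5 drops to a single bond. In plain terms, the carbonyl carbon migrates from one end of the nitrogen-nitrogen unit to the carbon at the other end. At the saddle point the reacting atoms C7, N1, N5 and C3 form a ring of four atoms.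

How high is the climb for such a shift, and where does the product end up relative to the starting ring? And how does the number depend on the level that is asked? A word on conventions comes before any number: energies are given in electronic energy at B3LYP-D3(BJ)/def2-SVP in the gas phase, unless something else is named, and a barrier is counted from the minimum at the reactant end of the path. The saddle point and the minima on both sides of it were optimised at that level, and every other level is a single point on those structures.

For the ring contraction the calculation finds a 79.6 kcal/mol barrier in electronic energy above the minimum at the reactant end of the path at B3LYP-D3(BJ)/def2-SVP in the gas phase. The product side of the path comes out with a 37.3 kcal/mol reaction energy in electronic energy between the minima at the two ends of the path at B3LYP-D3(BJ)/def2-SVP in the gas phase.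

Now the other levels, one after another. The opening entry of the series is a 79.3 kcal/mol barrier in electronic energy above the minimum at the reactant end of the path at B3LYP/def2-SVP//B3LYP-D3(BJ)/def2-SVP in the gas phase. As for the shift, set against B3LYP-D3(BJ)/def2-SVP, B3LYP/def2-SVP//B3LYP-D3(BJ)/def2-SVP moves the barrier, counted from the minimum at the reactant end of the path, by 0.4 kcal/mol, which counts as about the same, both in electronic energy in the gas phase. The reaction energy here is a 36.2 kcal/mol reaction energy in electronic energy between the minima at the two ends of the path at B3LYP/def2-SVP//B3LYP-D3(BJ)/def2-SVP in the gas phase.

Next in line stands an 82.6 kcal/mol barrier in electronic energy above the minimum at the reactant end of the path at M06-2X/def2-TZVP//B3LYP-D3(BJ)/def2-SVP in the gas phase. Set against B3LYP-D3(BJ)/def2-SVP, M06-2X/def2-TZVP//B3LYP-D3(BJ)/def2-SVP raises the barrier, counted from the minimum at the reactant end of the path, by 2.9 kcal/mol, both in electronic energy in the gas phase. For the product this level returns a 34.7 kcal/mol reaction energy in electronic energy between the minima at the two ends of the path at M06-2X/def2-TZVP//B3LYP-D3(BJ)/def2-SVP in the gas phase.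

The remaining level supplies a 79.5 kcal/mol barrier in electronic energy above the minimum at the reactant end of the path at ωB97M-V/def2-TZVP//B3LYP-D3(BJ)/def2-SVP in the gas phase, and with it a 32.1 kcal/mol reaction energy in electronic energy between the minima at the two ends of the path at ωB97M-V/def2-TZVP//B3LYP-D3(BJ)/def2-SVP in the gas phase. Set against B3LYP-D3(BJ)/def2-SVP, ωB97M-V/def2-TZVP//B3LYP-D3(BJ)/def2-SVP moves the barrier, counted from the minimum at the reactant end of the path, by 0.2 kcal/mol, which counts as about the same, both in electronic energy in the gas phase.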